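Start from `[CH:8]#[N+:5][NH-:7].COC[C:6]#[N:4]>>COC[c:6]1[nH:7][n:5][cH:8][n:4]1`: the bonds to be made are C8-N4 and N7-C6, and no bond breaks outright, but C8-N5 and N4-C6, both drawn triple, end as ring bonds. The step drawn here, read from left to right, is a 1,3-dipolar cycloaddition of a nitrile imine to a nitrile. The nitrile imine `[CH:8]#[N+:5][NH-:7]` is a three-atom chain of C8, N5 and N7. C8 bears one hydrogen, N5 carries the positive charge, and N7 carries the negative charge and one hydrogen. The nitrile `COC[C:6]#[N:4]` has a methoxymethyl group on C6, and N4 is its bare terminal nitrogen. In the product `COC[c:6]1[n:4][cH:8][n:5][nH:7]1`, a new five-membered ring, C6 bears the methoxymethyl group, C8 and N7 bear one hydrogen each, N4 and N5 bear none, and the formal charges are gone. Barriers from the separated molecules, in electronic energy, in the gas phase, on geometries optimised at B3LYP-D3(BJ)/def2-SVP. This step's barrier is 4.4 kcal/mol at B3LYP-D3(BJ)/def2-SVP and 7.1 kcal/mol at ωB97M-V/def2-TZVP: it moves by +2.7 kcal/mol. The class's own record, 39 steps computed alike: a median move of +3.8 kcal/mol, eight of ten from +2.6 kcal/mol to +4.9 kcal/mol: this step lies inside that span. For a next step of this class computed alike, add the class's median to its barrier at B3LYP-D3(BJ)/def2-SVP and allow 1.2 kcal/mol either way for the barrier at ωB97M-V/def2-TZVP: of the steps counted, eight of ten or more bear that out. This step's own barriers, 4.4 kcal/mol at B3LYP-D3(BJ)/def2-SVP and 7.1 kcal/mol at ωB97M-V/def2-TZVP, differ by 2.7 kcal/mol; once the median is added the distance is 1.1 kcal/mol (the sum: 8.2 kcal/mol): within the allowance. This step is itself among the 39 steps counted.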